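What is the barrier of `N#CC[N:7]=[N+:6]=[N-:2].CCOC[C:4]#[CH:8]>>CCOC[c:4]1[n:2][n:6][n:7](CC#N)[cH:8]1`, and what does its transition state look like?

The forecaster judged that neither substituent would polarize the triple bond strongly, and it concluded that the two new bonds should form close to synchronously. The step drawn here, read from left to right, is a 1,3-dipolar cycloaddition of an azide to an alkyne. Partner A is `N#CC[N:7]=[N+:6]=[N-:2]`, which bears N2, N6 and N7, and partner B is `[CH:8]#[C:4]COCC`, which bears C4 and C8.

Start with what the drawing shows. Partner A is a chain of three nitrogens. N7 carries the cyanomethyl group, N6 stands in the middle with the formal positive charge, and N2 stands at the end with the formal negative charge. Partner B has its carbon-carbon triple bond between C4 and C8. C4 carries the ethoxymethyl group, and C8 is the terminal carbon with its hydrogen. N7-C8 and N2-C4 are the two bonds that form. N6 stays between N7 and N2, so a ring closes. The product, `CCOCc1cn(CC#N)nn1`, holds a five-membered ring.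

The forecaster reasoned that C8 would be the more accessible end, and it mistook N7 for the more electrophilic nitrogen of the dipole, which in an azide is the terminal one, here N2. It expected N7-C8 to be a bit shorter than N2-C4 at the transition state. The ethoxymethyl group on C4 should stretch N2-C4 as well. The forecaster argued that two molecules combining would lose translational and rotational entropy. That loss should add to the electronic barrier of the addition. The forecaster reasoned that the ring would take on its final character only past the transition state, and it pictured the transition state as central.

The answer begins with the geometry of the saddle point. The calculation locates a structure with a single imaginary frequency of 381i cm-1, and the path runs in one stage. At the terminal carbon, the optimised structure shows N7-C8 at 2.22 Å at the transition state. The forecast of 2.18 Å for N7-C8 was 0.04 Å too short, which counts as a hit. At the substituted alkyne carbon, the same structure shows N2-C4 at 2.18 Å. The forecast of 2.28 Å for N2-C4 was 0.10 Å too long, which counts as a hit. Setting the two distances side by side, N7-C8 at the transition state, 2.22 Å, is longer than N2-C4, 2.18 Å. For scale, the closed ring has N7-C8 at 1.36 Å at the product end of the path and N2-C4 at 1.37 Å.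

To follow the bonds beyond their lengths, note that the bond orders are of Wiberg's kind, in the IAO basis and the charges are IAO charges, at B3LYP-D3(BJ)/def2-SVP. How far, then, have the forming bonds come? The saddle point carries a bond order of 0.26 for N7-C8 at the transition state and a bond order of 0.29 for N2-C4. Within the two partners themselves, the computed structure has a bond order of 2.14 for N6-N2 and a bond order of 2.54 for C8-C4. Expressed as progress along the path, the two forming bonds have made 21% of their change in bond order on average. The blind forecast that the transition state would be central does not hold: the saddle point is early. Comparing the forming bonds with each other, at the transition state, N2-C4 and N7-C8 are about equally far along. In the motion across the saddle, N7-C8 makes up 39% of the stretching of the two forming bonds in the imaginary mode, and N2-C4 makes up 61% of the stretching of the two forming bonds in the imaginary mode.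

Which way does charge move on the way there? Partner A has taken up 0.04 e of charge at the transition state, and partner B has given up 0.04 e of charge at the transition state. The frontier orbitals belong beside that transfer. Partner A has the HOMO of partner A at -7.9 eV at B3LYP-D3(BJ)/def2-SVP and the LUMO of partner A at -1.6 eV at B3LYP-D3(BJ)/def2-SVP. Partner B has the HOMO of partner B at -7.2 eV at B3LYP-D3(BJ)/def2-SVP and the LUMO of partner B at 0.6 eV at B3LYP-D3(BJ)/def2-SVP. Pairing them across the two molecules, the gap from the HOMO of partner A to the LUMO of partner B at B3LYP-D3(BJ)/def2-SVP, 8.5 eV, is larger than the gap from the HOMO of partner B to the LUMO of partner A at B3LYP-D3(BJ)/def2-SVP, 5.7 eV.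

What remains is the energy. Unless something else is named, an energy here is a free energy (low modes after Grimme, 1 atm) at ωB97M-V/def2-TZVP on geometries from B3LYP-D3(BJ)/def2-SVP in the gas phase and a barrier is counted from the separated molecules. Over the whole step, the calculation gives a reaction energy of -56.0 kcal/mol between the separate, relaxed molecules of the two sides, in free energy (low modes after Grimme, 1 atm) at ωB97M-V/def2-TZVP//B3LYP-D3(BJ)/def2-SVP in the gas phase. The price of reaching the saddle point can be split between the partners. The electronic distortion energy of partner B at B3LYP-D3(BJ)/def2-SVP in the gas phase, 7.6 kcal/mol, is smaller than that of partner A, 17.9 kcal/mol. Bringing in the attraction between them, the 17.9 kcal/mol of electronic energy to distort partner A, the 7.6 kcal/mol of electronic energy to distort partner B and the electronic interaction energy of -12.7 kcal/mol between them add up to the barrier of 12.8 kcal/mol in electronic energy above the separated molecules at B3LYP-D3(BJ)/def2-SVP in the gas phase. The final item is the climb in free energy: with the saddle point and the minima on both sides kept as optimised at B3LYP-D3(BJ)/def2-SVP, the barrier in free energy (low modes after Grimme, 1 atm) above the separated molecules in the gas phase comes to 26.4 kcal/mol at B3LYP-D3(BJ)/def2-SVP, 30.9 kcal/mol at B3LYP/6-31G(d), 35.0 kcal/mol at M06-2X/def2-TZVP, 29.5 kcal/mol at PBE0-D3(BJ)/def2-TZVP and 32.4 kcal/mol at ωB97M-V/def2-TZVP. The blind forecast of 27.5 kcal/mol for the barrier in free energy (low modes after Grimme, 1 atm) above the separated molecules at ωB97M-V/def2-TZVP//B3LYP-D3(BJ)/def2-SVP in the gas phase was 4.9 kcal/mol too low.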